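In `CC/[CH:4]=[N+:3](/C)[O-:1].FC(F)(F)[CH:5]=[CH2:9]>>CC[C@H:4]1[N:3](C)[O:1][CH2:9][C@H:5]1C(F)(F)F` two bonds have to be made, C4-C5 and O1-C9, and none has to be broken outright. C4-N3 drops to a single bond, and C5-C9 drops to a single bond as well. On the left, C4 carries an ethyl group and a hydrogen, N3 carries a methyl group and a positive charge, and O1 carries a negative charge. The alkene has C5, which bears the trifluoromethyl group, and the methylene end C9. On the right, O1, N3, C4, C5 and C9 make up one five-membered ring.

As drawn, from left to right, this step is a 1,3-dipolar cycloaddition of a nitrone to an alkene.

Where was the saddle point of this step found? It was optimised at B3LYP-D3(BJ)/def2-SVP, and so were the minima on both sides. At that saddle point the reacting atoms form a ring of five atoms, and its shape is exo. Every other level here is a single point on those structures.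

How high is the barrier, and how far does its number differ from level to level? Energies are given in electronic energy at B3LYP-D3(BJ)/def2-SVP in the gas phase and a barrier is counted from the separated molecules, unless something else is named. Four other levels are open, and the shifts come before the barriers.

Start with a change of basis set alone: from B3LYP-D3(BJ)/def2-SVP to B3LYP-D3(BJ)/6-31G(d)//B3LYP-D3(BJ)/def2-SVP the barrier, counted from the separated molecules, moves by 0.6 kcal/mol: the two values count as about the same; both barriers are in electronic energy in the gas phase. Next comes a different functional on that same basis set: from B3LYP-D3(BJ)/def2-SVP to M06-2X/6-31G(d)//B3LYP-D3(BJ)/def2-SVP the barrier, counted from the separated molecules, moves by 0.2 kcal/mol: the two values count as about the same; both barriers are in electronic energy in the gas phase. Then the basis set of the geometry's own level returns with a third functional: from B3LYP-D3(BJ)/def2-SVP to PBE0-D3(BJ)/def2-SVP//B3LYP-D3(BJ)/def2-SVP the barrier, counted from the separated molecules, falls by 1.1 kcal/mol; both barriers are in electronic energy in the gas phase. The last level changes both functional and basis set: from B3LYP-D3(BJ)/def2-SVP to ωB97M-V/def2-TZVP//B3LYP-D3(BJ)/def2-SVP the barrier, counted from the separated molecules, rises by 5.7 kcal/mol; both barriers are in electronic energy in the gas phase.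

What, then, are the barriers themselves? Keeping the structures of the saddle point and of the minima on both sides as B3LYP-D3(BJ)/def2-SVP gave them, the barrier in electronic energy above the separated molecules in the gas phase is 6.6 kcal/mol at B3LYP-D3(BJ)/def2-SVP, 6.0 kcal/mol at B3LYP-D3(BJ)/6-31G(d), 6.8 kcal/mol at M06-2X/6-31G(d), 5.5 kcal/mol at PBE0-D3(BJ)/def2-SVP and 12.3 kcal/mol at ωB97M-V/def2-TZVP.

And what about the whole step, from the two separate molecules on the left to the ring on the right? How far does its energy differ over the same levels, taken in the same order? The geometry's own level comes to a -30.1 kcal/mol reaction energy at B3LYP-D3(BJ)/def2-SVP in the gas phase, in electronic energy, between the separate, relaxed molecules of the two sides. The change of basis set brings a -31.7 kcal/mol reaction energy at B3LYP-D3(BJ)/6-31G(d)//B3LYP-D3(BJ)/def2-SVP in the gas phase, in electronic energy, between the separate, relaxed molecules of the two sides. Next in the order stands a -40.3 kcal/mol reaction energy at M06-2X/6-31G(d)//B3LYP-D3(BJ)/def2-SVP in the gas phase, in electronic energy, between the separate, relaxed molecules of the two sides, and after it a -37.3 kcal/mol reaction energy at PBE0-D3(BJ)/def2-SVP//B3LYP-D3(BJ)/def2-SVP in the gas phase, in electronic energy, between the separate, relaxed molecules of the two sides. The series closes with a -32.5 kcal/mol reaction energy at ωB97M-V/def2-TZVP//B3LYP-D3(BJ)/def2-SVP in the gas phase, in electronic energy, between the separate, relaxed molecules of the two sides.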